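How high is the barrier to turning this amide about its carbon-nitrogen axis? Here is the drawing: `c12ccccc1c(ccc2)-c1s[c:3]([c:4](C)n1)[C:1]([N:5]([CH3:7])[CH2:2]CO)=[O:6]`. The moving part is C1-N5, which joins the carbonyl carbon to a nitrogen carrying the methyl C7 and a hydroxyethyl arm that starts at C2. What happens here is a turn around the bond from carbon to nitrogen in a tertiary amide. The carbonyl hangs on C3 of an aromatic ring holding sulfur and nitrogen, with a methyl group on the neighbouring C4 and a naphthyl group on the ring carbon between nitrogen and sulfur. A neural network potential named OrbMol v2 provided the coordinates and energies.

The forecast came first, from the drawing alone. The forecaster read C1-N5 as a shortened bond with partial double character, fed by the nitrogen lone pair pushing into the carbonyl. Turning the axis would break that donation, so the saddle point was pictured with a pyramidal N5 and a bond stretched almost to a plain single bond between an acyl carbon and an amine nitrogen. The electron-rich sulfur ring was taken to compete a little with the nitrogen, which put the barrier in the aryl amide range, below simple alkyl amides. The ring methyl was thought to push the amide plane out of the ring plane at the start, straining the ground state and costing ring conjugation, and these effects were judged to cancel almost entirely, perhaps with a small net rise. The hydroxyethyl arm was placed on the ring side at the start, away from O6, swinging toward O6 during the turn. At the saddle point its hydroxyl was pictured reaching the nitrogen lone pair or the oxygen, an internal hydrogen bond with nothing to screen it, and that was counted as a small help relative to a plain dimethyl amide.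

Now the calculation. The potential imitates ωB97M-V with def2-TZVPD. The side of O6 is held by C7 before the turn and by C2 after the turn. Gas-phase electronic energy is meant, counted from the starting minimum, if nothing else is said. It gives a barrier of 11.3 kcal/mol in electronic energy. The barrier is that of one initial conformer. Alongside that stands a free energy barrier of 11.8 kcal/mol at 298 K (low modes after Grimme). For the barrier in electronic energy the guess came to 15.0 kcal/mol, 3.7 kcal/mol too high. The end minus the start is -0.5 kcal/mol in electronic energy, too little to call one the lower. The free energy of the step at 298 K comes to -0.1 kcal/mol.

Then the geometry. C1-N5 reads 1.44 Å at the saddle point, against 1.37 Å before the turn and 1.36 Å after the turn. The forecast of 1.44 Å for the axis at the transition state met the computed value. The sum of the three bond angles at N5 reads about 340° at the transition state, against 356° before the turn and 359° after the turn. C1-O6 comes to 1.21 Å at the transition state, against 1.22 Å before the turn and 1.22 Å after the turn. The dihedral angle O6-C1-N5-C7 moves from about 0° before the turn to 67° at the saddle and to about 165° after the turn. At the saddle point the torsion O6-C1-N5-C2 comes to -63°; it is about -155° before the turn and about -5° after the turn. At the transition state both groups on N5 lean toward O6, one on each face of the carbonyl plane. C1-C3 goes from 1.49 Å through 1.46 Å in the transition state to 1.49 Å. The tilt about C3-C1, counted from flat, goes from about 50° before the turn to about 0° in the transition state and to about 45° after the turn. A turn about C3-C1 comes with the motion. Only one of the two ways over the top was followed.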